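The reactant `O[NH:5][C:2](=[O:4])[CH:8]=[CH2:9]` carries three groups on the carbon C2: the oxygen O4 as a carbonyl, the nitrogen N5, and the vinyl group made of C8 and C9. N5 bears a hydrogen and a hydroxyl group. C9 is the methylene end of the vinyl group, two carbons away from N5.

What has to happen on the way to `O[NH:5][CH2:9][CH:8]=[C:2]=[O:4]`? The bond N5-C9 forms and the bond N5-C2 breaks. The bond C8-C9 drops to a single bond, and C2-C8 rises to a double bond. Nitrogen moves along the three-carbon chain, and C2 is left doubly bonded to both O4 and C8. Four of the labelled atoms, N5, C2, C8 and C9, form a ring at the transition state, and O4 stands outside it.

What would one expect from the drawings alone? The forecaster reasoned that the hydroxyl group sits out of reach of the reacting carbons, so that nothing would assist the shift. The forecaster pictured the nitrogen lone pair as shared with the carbonyl group, so that parting nitrogen from C2 should be costly. The forecaster judged the product to be much poorer in energy terms than the reactant, and it reasoned that the transition state should therefore be late. It expected the cleavage at C2 to run ahead of the closure at C9. It also expected a single stage, since the forecaster thought an ion pair or a species with two unpaired electrons would find no support without a medium. From these costs the forecaster inferred its estimate of the barrier.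

Two conventions are needed for the walk along the path: energies are given in electronic energy at B3LYP-D3(BJ)/def2-SVP in the gas phase, unless something else is named, and a barrier is counted from the minimum at the reactant end of the path. In addition, the bond orders are of Wiberg's kind, in the IAO basis.

Where do nitrogen and its two carbon partners stand in the opening part of the stretch? In the calculation, at 25% of the stretch of the path in which the bonds change the electronic energy at B3LYP-D3(BJ)/def2-SVP in the gas phase is 16.4 kcal/mol above the minimum at the reactant end of the path, with N5-C9 at 2.59 Å (bond order 0.02), N5-C2 at 1.45 Å (0.95).

How high is the top? The path passes over a 58.3 kcal/mol barrier in electronic energy above the minimum at the reactant end of the path at B3LYP-D3(BJ)/def2-SVP in the gas phase. On the same geometries the second method yields a 58.5 kcal/mol barrier in electronic energy above the minimum at the reactant end of the path at ωB97M-V/def2-TZVP//B3LYP-D3(BJ)/def2-SVP in the gas phase. For the height, the blind forecast of 55.0 kcal/mol for the barrier in electronic energy above the minimum at the reactant end of the path at B3LYP-D3(BJ)/def2-SVP in the gas phase was 3.3 kcal/mol too low.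

Where on the path does that top lie? The transition state comes at 52% of the stretch of the path in which the bonds change. On the character of the saddle point, the blind forecast that the transition state would be late does not hold: judged by how far the bond changes have come, the transition state is early.

The next thing to look at is the pair of bonds to nitrogen beyond the top. On the product side, at 75% of the stretch of the path in which the bonds change the electronic energy at B3LYP-D3(BJ)/def2-SVP in the gas phase is 32.9 kcal/mol above the minimum at the reactant end of the path, with N5-C9 at 1.51 Å (bond order 0.93), N5-C2 at 1.71 Å (0.56).

Do the two bonds to nitrogen change in a definite sequence? The blind forecast that N5-C2 would change before N5-C9 along the path is one that the numbers lean against: beyond the top they put N5-C9 ahead, though not by enough on every measure for a firm call.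

What remains is the form of the path as a whole. The forecast that the path would run in one stage does not hold: the path runs in two stages through a single transition state, with no minimum between them.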